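Take the structures in `COC(=O)[N:1]=[N+:2]=[N-:9].COC(OC)/[CH:3]=[CH:5]/C>>COC(=O)[N:1]1[N:2]=[N:9][C@@H:3](C(OC)OC)[C@@H:5]1C` and read the groups off them. The azide carries a methoxycarbonyl group on N1, one end of the chain N1, N2, N9, and the other end, N9, carries no group. The alkene has a dimethoxymethyl group on C3 and a methyl group on C5, and each of these two carbons also bears a hydrogen. In the product N1-C5 is a new bond and N9-C3 is a new bond, so a ring of five atoms closes: N1, N2, N9, C3, C5. N1-N2 drops to a single bond, and C5-C3 drops to a single bond. The methyl group now stands on the ring carbon joined to N1, and the dimethoxymethyl group on the ring carbon joined to N9.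

The step drawn here, read from left to right, is a 1,3-dipolar cycloaddition of an azide to an alkene.

So what is open? How high is the saddle point of this step? And when somebody quotes "the barrier", which number do they mean, with several kinds of energy and several levels to choose from?

Before you meet a number, fix the convention: energies are given in electronic energy at ωB97M-V/def2-TZVP//B3LYP-D3(BJ)/def2-SVP in the gas phase and a barrier is counted from the separated molecules, unless something else is named. On that footing the calculation gives a 21.8 kcal/mol barrier above the separated molecules, in electronic energy at ωB97M-V/def2-TZVP//B3LYP-D3(BJ)/def2-SVP in the gas phase.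

Now walk through the kinds of energy, one at a time. What does zero-point energy do? You have a 22.7 kcal/mol barrier above the separated molecules, in electronic energy with zero-point energy at ωB97M-V/def2-TZVP//B3LYP-D3(BJ)/def2-SVP in the gas phase. At B3LYP-D3(BJ)/def2-SVP in the gas phase, electronic energy with zero-point energy in place of electronic energy moves the barrier, counted from the separated molecules, by 0.9 kcal/mol: the two values count as about the same. Take enthalpy next, and the figure is a 22.3 kcal/mol barrier above the separated molecules, in enthalpy at ωB97M-V/def2-TZVP//B3LYP-D3(BJ)/def2-SVP in the gas phase.

The free energy of activation is the free-energy gap between the saddle point and the starting molecules, the quantity that enters a rate expression. For this step you get a 35.7 kcal/mol barrier above the separated molecules, in free energy (harmonic, 1 atm) at ωB97M-V/def2-TZVP//B3LYP-D3(BJ)/def2-SVP in the gas phase. At B3LYP-D3(BJ)/def2-SVP in the gas phase, free energy (harmonic, 1 atm) in place of electronic energy raises the barrier, counted from the separated molecules, by 13.9 kcal/mol. And the low modes? Treated the other way, they give a 36.8 kcal/mol barrier above the separated molecules, in free energy (low modes after Grimme, 1 atm) at ωB97M-V/def2-TZVP//B3LYP-D3(BJ)/def2-SVP in the gas phase. What about the standard state? Change it and the harmonic treatment gives a 33.8 kcal/mol barrier above the separated molecules, in free energy (harmonic, 1 M) at ωB97M-V/def2-TZVP//B3LYP-D3(BJ)/def2-SVP in the gas phase. With the low modes treated after Grimme, you read a 34.9 kcal/mol barrier above the separated molecules, in free energy (low modes after Grimme, 1 M) at ωB97M-V/def2-TZVP//B3LYP-D3(BJ)/def2-SVP in the gas phase.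

Now keep the structures fixed and change the method. On the geometries optimised at B3LYP-D3(BJ)/def2-SVP, the saddle point's and those of the minima on both sides, the barrier in electronic energy above the separated molecules in the gas phase comes to 14.6 kcal/mol at B3LYP-D3(BJ)/def2-SVP, 13.2 kcal/mol at B3LYP-D3(BJ)/6-31G(d), 15.3 kcal/mol at PBE0-D3(BJ)/def2-SVP, 20.8 kcal/mol at ωB97X-D/6-311+G(d,p) and 21.8 kcal/mol at ωB97M-V/def2-TZVP. How does each one stand against the level of the geometry? Go through them in turn. First, with B3LYP-D3(BJ)/def2-SVP as the reference, B3LYP-D3(BJ)/6-31G(d)//B3LYP-D3(BJ)/def2-SVP gives a barrier, counted from the separated molecules, that is 1.4 kcal/mol lower, in electronic energy in the gas phase. Next, with B3LYP-D3(BJ)/def2-SVP as the reference, PBE0-D3(BJ)/def2-SVP//B3LYP-D3(BJ)/def2-SVP moves the barrier, counted from the separated molecules, by no more than 0.7 kcal/mol, in electronic energy in the gas phase: the two values count as about the same. Finally, with B3LYP-D3(BJ)/def2-SVP as the reference, ωB97X-D/6-311+G(d,p)//B3LYP-D3(BJ)/def2-SVP gives a barrier, counted from the separated molecules, that is 6.2 kcal/mol higher, in electronic energy in the gas phase.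

Where does the step lead, once the ring has closed? The path shows a -22.5 kcal/mol reaction energy between the minima at the two ends of the path, in electronic energy at B3LYP-D3(BJ)/def2-SVP in the gas phase. It also shows a -27.3 kcal/mol reaction energy between the minima at the two ends of the path, in electronic energy at ωB97M-V/def2-TZVP//B3LYP-D3(BJ)/def2-SVP in the gas phase.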